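Notes to self on the azide plus enal cycloaddition, `Fc1cccc([N:1]=[N+:6]=[N-:9])c1.C/[CH:3]=[CH:5]/C=O>>C[C@H:3]1[N:1](c2cccc(F)c2)[N:6]=[N:9][C@@H:5]1C=O`. Start with what sits where. In `Fc1cccc([N:1]=[N+:6]=[N-:9])c1`, N1 carries the fluorophenyl ring, N6 is the middle nitrogen with the formal positive charge, and N9 is the chain end with the formal negative charge. In `C/[CH:3]=[CH:5]/C=O`, C3 bears the methyl group and C5 bears the aldehyde group. N1-C3 forms and N9-C5 forms, so a ring closes, and the product `C[C@@H]1[C@@H](C=O)N=NN1c1cccc(F)c1` is a five-membered ring with the methyl and aldehyde groups on neighbouring carbons. The reacting atoms make a ring of five at the saddle point, and there the aldehyde's carbonyl group is s-cis to the reacting double bond.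

How high should the barrier be, going by the structures alone? The forecaster reasoned that the charged end of the azide and the carbon next to the aldehyde group pair well electronically. It thought the s-cis arrangement would hardly matter and that the fluorine would help slightly. The forecaster judged aryl azides to be sluggish partners, and it thought that the methyl group would weaken the alkene as an acceptor. A middling barrier for this type of ring closure was therefore expected. For the reaction energy, the forecaster argued that two pi bonds would be traded for two sigma bonds, which should release energy, while it thought that losing the enal conjugation would take some back.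

Convention for these notes: unless something else is named, an energy here is an electronic energy at ωB97M-V/def2-TZVP on geometries from B3LYP-D3(BJ)/def2-SVP in the gas phase, and a barrier is counted from the separated molecules. For this saddle point the calculation finds a barrier of 18.6 kcal/mol in electronic energy above the separated molecules at ωB97M-V/def2-TZVP//B3LYP-D3(BJ)/def2-SVP in the gas phase. On that number, the blind forecast of 22.0 kcal/mol for the barrier in electronic energy above the separated molecules at ωB97M-V/def2-TZVP//B3LYP-D3(BJ)/def2-SVP in the gas phase was 3.4 kcal/mol too high. The other side of the step comes out with a -26.8 kcal/mol reaction energy in electronic energy between the separate, relaxed molecules of the two sides at ωB97M-V/def2-TZVP//B3LYP-D3(BJ)/def2-SVP in the gas phase. The blind forecast of -31.0 kcal/mol for the reaction energy in electronic energy between the separate, relaxed molecules of the two sides at ωB97M-V/def2-TZVP//B3LYP-D3(BJ)/def2-SVP in the gas phase was 4.2 kcal/mol too low.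

Now the same geometries with other levels, side by side: the barrier in electronic energy above the separated molecules in the gas phase, always with the saddle point and the minima on both sides as optimised at B3LYP-D3(BJ)/def2-SVP, comes to 12.1 kcal/mol at B3LYP-D3(BJ)/def2-SVP, 17.8 kcal/mol at M06-2X/6-311+G(d,p), 21.3 kcal/mol at M06-2X/def2-TZVP, 17.6 kcal/mol at ωB97X-D/6-311+G(d,p) and 18.6 kcal/mol at ωB97M-V/def2-TZVP. Each shift is worth writing down against the geometry's own level. One entry: set against B3LYP-D3(BJ)/def2-SVP, M06-2X/6-311+G(d,p)//B3LYP-D3(BJ)/def2-SVP raises the barrier, counted from the separated molecules, by 5.7 kcal/mol, both in electronic energy in the gas phase. With the other basis, set against B3LYP-D3(BJ)/def2-SVP, M06-2X/def2-TZVP//B3LYP-D3(BJ)/def2-SVP raises the barrier, counted from the separated molecules, by 9.1 kcal/mol, both in electronic energy in the gas phase. And the remaining one: set against B3LYP-D3(BJ)/def2-SVP, ωB97X-D/6-311+G(d,p)//B3LYP-D3(BJ)/def2-SVP raises the barrier, counted from the separated molecules, by 5.5 kcal/mol, both in electronic energy in the gas phase.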